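I start with the drawing: `COC[CH2:4][OH:9].C1CC[C:7](=[O:6])C1>>COC[CH:4]=[O:9].C1CC[CH:7]([OH:6])C1`. C4 carries the hydroxyl oxygen O9, the hydrogen H4 and one more hydrogen. O9 carries H9. Next to C4 stands a methylene carbon with a methoxy group on it. C7 is the carbonyl carbon of the ketone, double-bonded to O6. The ketone is a five-membered carbon ring.

As drawn, from left to right, this step is an uncatalysed transfer of two hydrogens from an alcohol to a carbonyl group.

I fix the changes now. H4-C4 breaks and H4-C7 forms. O9-H9 breaks and H9-O6 forms. C4-O9 rises to a double bond and C7-O6 drops to a single bond.

What should that cost? The forecaster pictured both hydrogens moving in one cyclic event. The forecaster reasoned that the shift of H4 would be hard between two carbons not held close. It reasoned that no Lewis acid would polarize the carbonyl or hold the two oxygens together. It judged that the methoxy group would do little for positive character developing at C4. All of that should show in the barrier.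

The forecaster also weighed the two ends. It argued that trading a ketone carbonyl for an aldehyde carbonyl should cost energy. It expected the alkoxy group beside the new aldehyde carbonyl to add a slight cost. It thought the secondary alcohol would gain little over the primary one. It mistakenly expected the ring carbon turning tetrahedral to offset part of the cost, though in a five-membered ring that change adds eclipsing strain. It concluded that the step would end above its start.

Now I need an energy. Barriers are counted from the separated molecules; unless something else is named they are given in electronic energy, in the gas phase, at ωB97M-V/def2-TZVP//B3LYP-D3(BJ)/def2-SVP.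

The calculation gives a barrier in electronic energy above the separated molecules at ωB97M-V/def2-TZVP//B3LYP-D3(BJ)/def2-SVP in the gas phase that comes to 32.5 kcal/mol. The blind forecast of 40.0 kcal/mol for the barrier in electronic energy above the separated molecules at ωB97M-V/def2-TZVP//B3LYP-D3(BJ)/def2-SVP in the gas phase came out 7.5 kcal/mol too high.

I keep that saddle point and change the kind of energy, one kind at a time. I begin with the zero-point correction. That leaves a barrier in electronic energy with zero-point energy above the separated molecules at ωB97M-V/def2-TZVP//B3LYP-D3(BJ)/def2-SVP in the gas phase that comes to 29.7 kcal/mol. Next comes a barrier in enthalpy above the separated molecules at ωB97M-V/def2-TZVP//B3LYP-D3(BJ)/def2-SVP in the gas phase that comes to 29.1 kcal/mol.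

The free energy of activation is the free-energy gap between the saddle point and the starting state, the quantity that enters a rate.

I reach a barrier in free energy (harmonic, 1 atm) above the separated molecules at ωB97M-V/def2-TZVP//B3LYP-D3(BJ)/def2-SVP in the gas phase that comes to 41.4 kcal/mol. Switching the treatment of the low modes brings a barrier in free energy (low modes after Grimme, 1 atm) above the separated molecules at ωB97M-V/def2-TZVP//B3LYP-D3(BJ)/def2-SVP in the gas phase that comes to 42.4 kcal/mol. The standard state is my final switch. The harmonic treatment then has a barrier in free energy (harmonic, 1 M) above the separated molecules at ωB97M-V/def2-TZVP//B3LYP-D3(BJ)/def2-SVP in the gas phase that comes to 39.5 kcal/mol. The low-mode treatment then has a barrier in free energy (low modes after Grimme, 1 M) above the separated molecules at ωB97M-V/def2-TZVP//B3LYP-D3(BJ)/def2-SVP in the gas phase that comes to 40.5 kcal/mol.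

Next I move the zero to the complex. I read a barrier in electronic energy above the complex of the two partners at ωB97M-V/def2-TZVP//B3LYP-D3(BJ)/def2-SVP in the gas phase that comes to 38.4 kcal/mol. I also read a barrier in free energy (low modes after Grimme, 1 atm) above the complex of the two partners at ωB97M-V/def2-TZVP//B3LYP-D3(BJ)/def2-SVP in the gas phase that comes to 35.2 kcal/mol.

Now I go to where the step leads. The path closes with a 9.9 kcal/mol reaction energy in electronic energy between the minima at the two ends of the path at ωB97M-V/def2-TZVP//B3LYP-D3(BJ)/def2-SVP in the gas phase. It also carries a 9.7 kcal/mol reaction energy in electronic energy between the minima at the two ends of the path at B3LYP-D3(BJ)/def2-SVP in the gas phase. The step shows an 11.3 kcal/mol reaction energy in electronic energy between the separate, relaxed molecules of the two sides at ωB97M-V/def2-TZVP//B3LYP-D3(BJ)/def2-SVP in the gas phase. The blind forecast of 5.0 kcal/mol for the reaction energy in electronic energy between the separate, relaxed molecules of the two sides at ωB97M-V/def2-TZVP//B3LYP-D3(BJ)/def2-SVP in the gas phase came out 6.3 kcal/mol too low.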